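`O=[N+]([O-])/[CH:1]=[CH:7]/[CH:8]=[CH2:6].FC[CH:4]=[O:2]`

What does the barrier of this step come to, and how does its number depend on what is counted? The nitro group sits on C1, one end of the diene chain of C1, C7, C8 and C6, and the other end, C6, is a bare methylene end. In the other partner, C4 is the aldehyde carbon, double-bonded to O2 and bearing a fluoromethyl group. The reaction as drawn is `O=[N+]([O-])/[CH:1]=[CH:7]/[CH:8]=[CH2:6].FC[CH:4]=[O:2]>>O=[N+]([O-])[C@@H:1]1[CH:7]=[CH:8][CH2:6][C@H:4](CF)[O:2]1`. As drawn, from left to right, this step is a hetero-Diels-Alder reaction of a diene with a heterodienophile. Two bonds form, C6-C4 and C1-O2. C4-O2 drops to a single bond, C7-C1 drops to a single bond, C6-C8 drops to a single bond and C8-C7 rises to a double bond. The transition state is endo, and its reacting atoms form a ring of six atoms.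

The forecaster reasoned that an aldehyde carbonyl would be an electron-poor partner and that a diene with a nitro group at one end would be one too. It thought neither partner could act as a good donor toward the other, so the frontier orbital gap should be large. It argued that the fluoromethyl group would hurt the forming C1-O2 bond. The barrier should therefore lie above that of a matched all-carbon pair. The forecaster expected a gain from trading two pi bonds for two sigma bonds, but it reasoned that the nitro group would lose its conjugation with the diene and that a carbon-oxygen pi bond would be strong to break.

Unless something else is named, barriers are counted from the separated molecules and given in electronic energy, in the gas phase, at ωB97M-V/def2-TZVP//B3LYP-D3(BJ)/def2-SVP. The calculation finds a barrier that comes to 24.9 kcal/mol in electronic energy above the separated molecules at ωB97M-V/def2-TZVP//B3LYP-D3(BJ)/def2-SVP in the gas phase. The blind forecast of 30.0 kcal/mol for the barrier in electronic energy above the separated molecules at ωB97M-V/def2-TZVP//B3LYP-D3(BJ)/def2-SVP in the gas phase lies 5.1 kcal/mol over the calculated value.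

The first correction gives a barrier that comes to 27.4 kcal/mol in electronic energy with zero-point energy above the separated molecules at ωB97M-V/def2-TZVP//B3LYP-D3(BJ)/def2-SVP in the gas phase. Enthalpy comes next, with a barrier that comes to 26.2 kcal/mol in enthalpy above the separated molecules at ωB97M-V/def2-TZVP//B3LYP-D3(BJ)/def2-SVP in the gas phase. The free energy of activation is the difference in free energy between the saddle point and the separated reactants at a stated temperature and standard state, the quantity that enters the rate of the step. The harmonic treatment gives a barrier that comes to 40.8 kcal/mol in free energy (harmonic, 1 atm) above the separated molecules at ωB97M-V/def2-TZVP//B3LYP-D3(BJ)/def2-SVP in the gas phase. The treatment of the low modes gives a barrier that comes to 41.3 kcal/mol in free energy (low modes after Grimme, 1 atm) above the separated molecules at ωB97M-V/def2-TZVP//B3LYP-D3(BJ)/def2-SVP in the gas phase. With the other standard state, those two figures become a barrier that comes to 38.9 kcal/mol in free energy (harmonic, 1 M) above the separated molecules at ωB97M-V/def2-TZVP//B3LYP-D3(BJ)/def2-SVP in the gas phase and a barrier that comes to 39.4 kcal/mol in free energy (low modes after Grimme, 1 M) above the separated molecules at ωB97M-V/def2-TZVP//B3LYP-D3(BJ)/def2-SVP in the gas phase.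

Now the level of theory: keeping the structures of the saddle point and of the minima on both sides as B3LYP-D3(BJ)/def2-SVP gave them, the barrier in electronic energy above the separated molecules in the gas phase is 19.3 kcal/mol at B3LYP-D3(BJ)/def2-SVP, 24.7 kcal/mol at M06-2X/def2-TZVP, 20.6 kcal/mol at PBE0-D3(BJ)/def2-TZVP, 25.3 kcal/mol at ωB97X-D/6-311+G(d,p) and 24.9 kcal/mol at ωB97M-V/def2-TZVP. Turning to the shifts, with B3LYP-D3(BJ)/def2-SVP as the reference, M06-2X/def2-TZVP//B3LYP-D3(BJ)/def2-SVP gives a barrier, counted from the separated molecules, that is 5.4 kcal/mol higher, in electronic energy in the gas phase. With B3LYP-D3(BJ)/def2-SVP as the reference, PBE0-D3(BJ)/def2-TZVP//B3LYP-D3(BJ)/def2-SVP gives a barrier, counted from the separated molecules, that is 1.3 kcal/mol higher, in electronic energy in the gas phase. With B3LYP-D3(BJ)/def2-SVP as the reference, ωB97X-D/6-311+G(d,p)//B3LYP-D3(BJ)/def2-SVP gives a barrier, counted from the separated molecules, that is 6.0 kcal/mol higher, in electronic energy in the gas phase.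

For acetonitrile, going from the gas phase to a conductor-like polarizable continuum model of acetonitrile at B3LYP-D3(BJ)/def2-SVP, in electronic energy, raises the barrier, counted from the separated molecules, by 2.2 kcal/mol, and going from the gas phase to the SMD (solvation model based on density) continuum model of acetonitrile at B3LYP-D3(BJ)/def2-SVP, in electronic energy, raises the barrier, counted from the separated molecules, by 1.3 kcal/mol. For toluene, going from the gas phase to a conductor-like polarizable continuum model of toluene at B3LYP-D3(BJ)/def2-SVP, in electronic energy, raises the barrier, counted from the separated molecules, by 1.2 kcal/mol, and going from the gas phase to the SMD (solvation model based on density) continuum model of toluene at B3LYP-D3(BJ)/def2-SVP, in electronic energy, moves the barrier, counted from the separated molecules, by 0.9 kcal/mol: the two values count as about the same.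

The path closes with a -29.9 kcal/mol reaction energy in electronic energy between the minima at the two ends of the path at ωB97M-V/def2-TZVP//B3LYP-D3(BJ)/def2-SVP in the gas phase. The same path has a -28.2 kcal/mol reaction energy in electronic energy between the minima at the two ends of the path at B3LYP-D3(BJ)/def2-SVP in the gas phase. The two sides stand at a -31.7 kcal/mol reaction energy in electronic energy between the separate, relaxed molecules of the two sides at ωB97M-V/def2-TZVP//B3LYP-D3(BJ)/def2-SVP in the gas phase. The blind forecast of -14.0 kcal/mol for the reaction energy in electronic energy between the separate, relaxed molecules of the two sides at ωB97M-V/def2-TZVP//B3LYP-D3(BJ)/def2-SVP in the gas phase lies 17.7 kcal/mol over the calculated value.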